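What has to happen to the bonds in `C[CH:9](C)[C:4](=O)[CH:5]=[N+:8]=[N-:7]>>C[CH:9](C)[CH:5]=[C:4]=O.[N:8]#[N:7]`, and how high is the barrier of this step?

Start with the bonds to be made and broken: C9-C5 has to form, while C9-C4 and C5-N8 have to break. The step drawn here, read from left to right, is a Wolff rearrangement.

Now take the reactant, `C[CH:9](C)[C:4](=O)[CH:5]=[N+:8]=[N-:7]`, atom by atom. It is a single open-chain molecule with no ring anywhere. C4 is a carbonyl carbon: it bears a doubly bonded oxygen, and its two other neighbours are C9 and C5. C9 is the carbon of an isopropyl group, and it carries two methyl groups and one hydrogen. C5 carries one hydrogen and the diazo group, in which N8 has the formal positive charge and N7, at the end of the chain, has the formal negative charge. C9 and C5 are both attached to C4 and are not attached to each other.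

The isopropyl group leaves C4 as C9-C4 breaks, and it arrives on the neighbouring carbon through the new bond C9-C5. In the same step C5-N8 breaks, and C5 parts from the nitrogen pair. C4-C5 rises to a double bond. One molecule gives two products. The first is the ketene `C[CH:9](C)[CH:5]=[C:4]=O`, where C5 bears the isopropyl group and a hydrogen, and C4 now has two double bonds, one to C5 and one to oxygen. The second is `[N:8]#[N:7]`, where N8 and N7 are joined by a triple bond and neither bears a formal charge.

Electronic energies in the gas phase, barriers from the reactant at its lowest located minimum; both levels on geometries from B3LYP-D3(BJ)/def2-SVP. 42.8 kcal/mol at B3LYP/def2-SVP, 42.4 kcal/mol at B3LYP-D3(BJ)/def2-SVP: this step's barrier moves by -0.4 kcal/mol between the two. Among the 97 steps of its class computed alike the median move is 0.0 kcal/mol; between -0.7 kcal/mol and +0.8 kcal/mol lie eight of ten: this step lies inside that span. A small median move, 0.0 kcal/mol: on a next step of this class computed alike allow for 0.8 kcal/mol around the barrier at B3LYP/def2-SVP with the median added: so near the sum came to the barrier at B3LYP-D3(BJ)/def2-SVP in eight of ten or more of these steps. On this step itself 42.8 kcal/mol with the median added gives 42.8 kcal/mol, 0.4 kcal/mol from the 42.4 kcal/mol at B3LYP-D3(BJ)/def2-SVP: within that allowance. B3LYP-D3(BJ)/def2-SVP puts this step's barrier too high: on the same geometries ωB97M-V/def2-TZVP gives 33.9 kcal/mol.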